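`CC[C:5](=[O:3])[N:9](C)[SiH:7](C)C>>CC/[C:5]([O:3][SiH:7](C)C)=[N:9]\C`

`C[N:9]([CH:5]=[O:3])[SiH:7](C)C>>C/[N:9]=[CH:5]/[O:3][SiH:7](C)C`

The two reactions shown share their class: either one, taken from left to right as drawn, is a 1,3-shift of a silyl group from nitrogen to oxygen.

Same in both reactions: four labelled atoms, O3, C5, N9 and Si7, and the same changes among them. On the left-hand side of each, C5 is double-bonded to O3 and single-bonded to N9, and N9 carries the dimethylsilyl group, whose silicon is Si7. On the right-hand side of each, that silyl group sits on O3 and N9 is double-bonded to C5. New on the right: Si7-O3, which forms. Gone from the left: Si7-N9, which breaks. Also, C5-O3 drops to a single bond and N9-C5 rises to a double bond. Now the one group that is changed: the ethyl member has an ethyl group on C5, the hydrogen member a hydrogen atom there. On both sides of both reactions that group stands directly on C5, an atom whose bonds change, next to O3 and N9, with Si7 two bonds from C5.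

A difference of 1.0 kcal/mol or less is too close to call; above that, the lower reaction energy is the more negative or less positive one; only the medium changes; the reaction energies stay electronic and at B3LYP-D3(BJ)/def2-SVP; right-hand side less left-hand side, taken between the reactant and the product, each at its lowest located minimum: that is either member's reaction energy; the structures of reactants and products were optimised once, in the gas phase, and both media use them.

In the gas phase, 6.2 kcal/mol is computed as the reaction energy of the ethyl member, 4.7 kcal/mol as that of the hydrogen member; the two differ by 1.5 kcal/mol, with the hydrogen member the lower.

For the reaction energy in a conductor-like polarizable continuum model of toluene the calculation returns 7.2 kcal/mol for the ethyl member and 5.8 kcal/mol for the hydrogen member; the difference comes to 1.4 kcal/mol, and the lower value belongs to the hydrogen member.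

Run the hydrogen member's reaction forwards and the ethyl member's backwards, on paper: the energy of that exchange is the hydrogen member's reaction energy less the ethyl member's.

The step from the gas phase to the conductor-like model of toluene changes the reaction energy of the ethyl member by +1.0 kcal/mol and that of the hydrogen member by +1.1 kcal/mol; with its sign, the difference is -1.5 kcal/mol before and -1.4 kcal/mol after the change, 0.1 kcal/mol apart.

For this class the count runs over 216 pairs, which draw on 160 reactions: a reaction energy shifts by 1.1 kcal/mol in the median, a difference by 0.2 kcal/mol (sizes only); eight in ten differences change by 0.3 kcal/mol at most; for the 95 pairs that can be ranked in the gas phase, the ranking in the conductor-like model of toluene is the same in 88, reversed in none and too close to call in 7; that count includes this pair.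

Given a further pair from this class, take the difference in the conductor-like model of toluene to be its value in the gas phase: within 0.3 kcal/mol of that value eight times out of ten; of the 95 ranked pairs the ranking survives in 88; for a single reaction energy the median shift is 1.1 kcal/mol, two times the difference's 0.2 kcal/mol or more; the accuracy of the continuum model is not what these counts test.

For this pair the rule is off by 0.1 kcal/mol, a miss within the 0.3 kcal/mol that covers eight pairs in ten; the ranking is the same both times: the hydrogen member lies lower in the gas phase and in the conductor-like model of toluene.

How often such an estimate holds was counted on some computed cases of the class; for further cases it may hold less often.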